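Let us look at what is on the board. The diene `CS(=O)(=O)[C:9]([CH:4]=[CH2:6])=[CH2:7]` is a chain of four carbons, C7, C9, C4 and C6, with the methylsulfonyl group on C9, an inner carbon right next to the terminus C7. C6, the other terminus, is a methylene end, and C4 beside it carries a hydrogen. The dienophile `O=C/[CH:1]=[CH:8]/Cl` brings two reacting carbons, C1 and C8, joined by a double bond: the aldehyde group sits on C1 and the chlorine on C8.

Two bonds must form between these molecules, and there are two ways to pair the ends. In the para paths, C6-C1 and C7-C8 form, as in `CS(=O)(=O)[C:9]([CH:4]=[CH2:6])=[CH2:7].O=C/[CH:1]=[CH:8]/Cl>>CS(=O)(=O)[C:9]1=[CH:4][CH2:6][C@@H:1](C=O)[C@H:8](Cl)[CH2:7]1`. In the meta paths, C6-C8 and C7-C1 form, as in `CS(=O)(=O)[C:9]([CH:4]=[CH2:6])=[CH2:7].O=C/[CH:1]=[CH:8]/Cl>>CS(=O)(=O)[C:9]1=[CH:4][CH2:6][C@@H:8](Cl)[C@H:1](C=O)[CH2:7]1`. Either way C4-C9 rises to a double bond, C6-C4, C9-C7 and C1-C8 each drop to a single bond, and a ring of six carbons closes. Each pairing goes by two names, exo and endo, with the same bonds forming. The exo para path ends at `CS(=O)(=O)C1=CC[C@@H](C=O)[C@H](Cl)C1`, the exo meta path at `CS(=O)(=O)C1=CC[C@@H](Cl)[C@H](C=O)C1`, the endo para path at `CS(=O)(=O)C1=CC[C@H](C=O)[C@@H](Cl)C1` and the endo meta path at `CS(=O)(=O)C1=CC[C@H](Cl)[C@@H](C=O)C1`. The exo and endo products of each pairing are drawn as mirror images, but the hand shown is arbitrary: each path gives both enantiomers.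

What should we expect from the structures alone? The forecaster reasoned that the sulfonyl group would drain density from C7 above all and leave C6 the larger share of the diene's donating orbital. It reasoned that the aldehyde would make C8 the most electron-deficient terminus of the dienophile. The forecaster expected that the best orbital match would join C6 to C8 and C7 to C1. The forecaster thought that the para pairing would join mismatched ends and cost more. The forecaster argued that an endo path would gain extra overlap between the aldehyde and the developing double bond. The forecaster expected that endo would win in each pair of paths. The forecaster judged that the choice of connectivity would be the larger separator and would put both meta paths below both para paths.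

Unless something else is named, an energy here is an electronic energy at ωB97M-V/def2-TZVP on geometries from B3LYP-D3(BJ)/def2-SVP in the gas phase, and a barrier is counted from the separated molecules. The blind forecast that the barriers would rise in the order the endo meta path, the exo meta path, the endo para path and the exo para path does not hold: in rising order of the barrier in electronic energy above the separated molecules at ωB97M-V/def2-TZVP//B3LYP-D3(BJ)/def2-SVP in the gas phase: the endo meta path, 15.4 kcal/mol, and the endo para path, 15.4 kcal/mol, about the same; the exo meta path, 16.5 kcal/mol, and the exo para path, 16.8 kcal/mol, about the same.

With the barriers on the board, we walk each path to its transition state, where the reacting atoms form a ring of six atoms and the diene is s-cis. The bond orders are of Wiberg's kind, in the IAO basis, at B3LYP-D3(BJ)/def2-SVP. Take the exo para path. The calculation has C6-C1 at 2.42 Å and C7-C8 at 2.10 Å at the transition state of the exo para path, and on average the two forming bonds stand at 36% of their change in bond order. Now the exo meta path, with the other pairing of ends. The optimised structure has C6-C8 at 2.12 Å and C7-C1 at 2.44 Å at the transition state of the exo meta path, and on average the two forming bonds stand at 34% of their change in bond order. Over on the endo para path we find C6-C1 at 2.46 Å and C7-C8 at 2.11 Å at the transition state of the endo para path, and on average the two forming bonds stand at 34% of their change in bond order. C7-C8 is further along than C6-C1 at the transition state of the endo para path. That leaves the endo meta path. Its saddle point shows C6-C8 at 2.17 Å and C7-C1 at 2.39 Å at the transition state of the endo meta path, and on average the two forming bonds stand at 34% of their change in bond order.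

Where does that leave the two endo paths side by side? The barrier in electronic energy above the separated molecules at ωB97M-V/def2-TZVP//B3LYP-D3(BJ)/def2-SVP in the gas phase of the endo para path and that of the endo meta path lie 0.0 kcal/mol apart, which counts as about the same. The endo para path and the endo meta path lie too close to name a winner. Now we set the endo para path beside each exo path. The barrier in electronic energy above the separated molecules at ωB97M-V/def2-TZVP//B3LYP-D3(BJ)/def2-SVP in the gas phase of the endo para path lies 1.4 kcal/mol below that of the exo para path. The barrier in electronic energy above the separated molecules at ωB97M-V/def2-TZVP//B3LYP-D3(BJ)/def2-SVP in the gas phase of the endo para path lies 1.1 kcal/mol below that of the exo meta path. Across all four paths the calculation comes to a range of 1.4 kcal/mol between the lowest and the highest value of the barrier in electronic energy above the separated molecules at ωB97M-V/def2-TZVP//B3LYP-D3(BJ)/def2-SVP in the gas phase in the series.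

How evenly do the two new bonds develop in each structure? In rising order of the synchronicity at the transition state: the endo para path, 0.74; the endo meta path, 0.81, and the exo meta path, 0.81, and the exo para path, 0.81, about the same. As for the position along the path, the transition state is early in all four paths. At the other side of each path stand the products, and in rising order of the reaction energy in electronic energy between the separate, relaxed molecules of the two sides at ωB97M-V/def2-TZVP//B3LYP-D3(BJ)/def2-SVP in the gas phase: the endo meta path, -51.5 kcal/mol, and the exo meta path, -51.5 kcal/mol, and the endo para path, -50.8 kcal/mol, and the exo para path, -50.8 kcal/mol, about the same.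

The geometries come with barriers of their own. Alongside the figures above stands a 9.6 kcal/mol barrier in electronic energy above the separated molecules at B3LYP-D3(BJ)/def2-SVP in the gas phase on the exo para path. Next comes a 9.3 kcal/mol barrier in electronic energy above the separated molecules at B3LYP-D3(BJ)/def2-SVP in the gas phase on the exo meta path. Then we write down a 7.8 kcal/mol barrier in electronic energy above the separated molecules at B3LYP-D3(BJ)/def2-SVP in the gas phase on the endo para path. And beside it goes a 7.9 kcal/mol barrier in electronic energy above the separated molecules at B3LYP-D3(BJ)/def2-SVP in the gas phase on the endo meta path.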